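In `C[C@H:2]1[CH:3]=[C:1](F)[CH2:7][O:6][C:4]1=O>>C/[CH:2]=[CH:3]/[C:1](F)=[CH2:7].O=[C:4]=[O:6]`, a methyl group and one hydrogen sit on C2, a stereocentre as drawn, and a fluorine sits on C1. The step drawn here, read from left to right, is a retro-hetero-Diels-Alder loss of carbon dioxide from a 3,6-dihydro-2-pyranone to a diene. The reactant `C[C@H:2]1[CH:3]=[C:1](F)[CH2:7][O:6][C:4]1=O` is a six-membered cyclic ester with one carbon-carbon double bond in its ring. Within that ring, C4 carries the carbonyl oxygen and is bonded to C2 and to the ring oxygen O6, and O6 is bonded to the methylene carbon C7. C3 bears one hydrogen and is doubly bonded to C1. The product side holds two molecules: the open-chain diene `[CH2:7]=[C:1](F)/[CH:3]=[CH:2]/C`, with the methyl group and C1 trans across C2-C3, and carbon dioxide `O=[C:4]=[O:6]`, which contains C4 and O6. The C2-C4 and C7-O6 bonds break. C2-C3 rises to a double bond, and C1-C7 rises to a double bond. C3-C1 drops to a single bond. O6-C4 rises to a double bond. Both levels are run on one set of geometries, from B3LYP-D3(BJ)/def2-SVP; a reaction energy is the difference between the separate, relaxed molecules of the two sides; all energies are electronic energies in the gas phase. This step's reaction energy is -9.0 kcal/mol at B3LYP/def2-SVP and -3.9 kcal/mol at B3LYP-D3(BJ)/def2-SVP, a shift of +5.1 kcal/mol. Among the 492 steps counted for this class, the same change of level shifts the reaction energy by +4.3 kcal/mol in the median, by +3.6 kcal/mol to +5.9 kcal/mol in eight of ten; this step is among those counted and lies inside that span. As to a further step of the class, its reaction energy at B3LYP/def2-SVP plus 4.3 kcal/mol stands for the one at B3LYP-D3(BJ)/def2-SVP, with a margin of 1.6 kcal/mol, as far as that span reaches from the median; that margin is on the change of level alone. On this step: -9.0 kcal/mol plus 4.3 kcal/mol gives -4.7 kcal/mol; the calculation at B3LYP-D3(BJ)/def2-SVP has -3.9 kcal/mol; the difference, 0.8 kcal/mol, is inside the margin.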